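Let us look at the drawing together: `CC(C)(c1ccco1)[C:7]#[CH:5].C1CO[BH:8]O1>>CC(C)(c1ccco1)[C:7](=[CH2:5])[B:8]1OCCO1`. On the left, C7 carries a carbon bearing two methyl groups and a furan ring, and C5, at the other end of the triple bond, carries one hydrogen. Also on the left, B8 sits between two ring oxygens and carries H8. As drawn, from left to right, this step is a hydroboration of an alkyne by a free monomeric borane, boron and hydrogen adding to one side over four centres. Partner A is `[CH:5]#[C:7]C(C)(C)c1ccco1`, which bears C5 and C7, and partner B is `[BH:8]1OCCO1`, which bears H8 and B8.

Two bonds have to form, C7-B8 and C5-H8, and one has to break, B8-H8. C7-C5 is drawn as a triple bond on the left and as a double bond on the right. So we have a few questions for the board. How long are the three bonds at the saddle point? Which of the two new bonds has come further? Which partner gives electrons? How high is the climb, and where does the step end?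

Take the geometry of the saddle point. The optimised structure has C7-B8 at 1.80 Å and C5-H8 at 1.70 Å and B8-H8 at 1.27 Å at the transition state. For comparison, at the ends of the path we have a B8-H8 distance of 1.20 Å at the reactant end of the path, and then a C7-B8 distance of 1.56 Å at the product end of the path and a C5-H8 distance of 1.09 Å.

To go beyond distances we need a convention: by bond order is meant the Wiberg bond order in the IAO basis, by charge the IAO charge, at B3LYP-D3(BJ)/def2-SVP. Now the two new bonds. C7-B8 is further along than C5-H8 at the transition state, because the bond order of C5-H8 at the transition state, 0.17, is smaller than that of C7-B8, 0.51. In terms of progress, C7-B8 has covered 52% of the way to its product bond order at the transition state, and C5-H8 has covered 17% of the way to its product bond order. For the bond that breaks, B8-H8 has covered 30% of the way to its product bond order. Over all three, the three forming and breaking bonds have made 33% of their change in bond order on average, and the transition state is early. Along the whole route, the path has a single stage.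

Next, the flow of electrons between the two molecules. Partner A has given up 0.21 e of charge at the transition state, and partner B has taken up 0.21 e of charge at the transition state. On the orbital side, the gap from the HOMO of partner A to the LUMO of partner B at B3LYP-D3(BJ)/def2-SVP, 7.0 eV, is smaller than the gap from the HOMO of partner B to the LUMO of partner A at B3LYP-D3(BJ)/def2-SVP, 8.0 eV.

That leaves the energies. Energies are given in electronic energy at ωB97M-V/def2-TZVP//B3LYP-D3(BJ)/def2-SVP in the gas phase and a barrier is counted from the complex of the two partners, unless something else is named. For the climb, the calculation gives a 39.8 kcal/mol barrier at ωB97M-V/def2-TZVP//B3LYP-D3(BJ)/def2-SVP in the gas phase, in electronic energy, above the complex of the two partners. The step closes with a reaction energy of -42.2 kcal/mol at ωB97M-V/def2-TZVP//B3LYP-D3(BJ)/def2-SVP in the gas phase, in electronic energy, between the minima at the two ends of the path.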